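The step in front of me: `Br/C=[C:3](\[NH+:9]1CCC1)[O-:8].[OH2:6]>>Br/C=[C:3](\[N:9]1CCC1)[OH:8].[OH2:6]`. Two bonds form here: H9-O6 and O8-H6. Two bonds break: H9-N9 and O6-H6.

The step drawn here, read from left to right, is a proton transfer step of an addition of a nitrogen nucleophile to a heterocumulene (the proton moves in the zwitterion over one relay molecule).

Partner A is `[O-:8]/[C:3](=C/Br)[NH+:9]1CCC1`, which bears H9, C3, O8 and N9, and partner B is `[OH2:6]`, which bears H6 and O6. I read partner A atom by atom. C3 carries O8 and N9, and it is double-bonded to the carbon that bears the bromine. O8 has a formal negative charge. N9 has a formal positive charge and holds H9. The amine ring in partner A has four members, one of them nitrogen. O6 gives up H6 and takes H9, and partner B comes out with the same formula it had going in.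

Several things are open. Do both protons move in one stage, or does an intermediate lie between? How far has each bond come at the saddle point? Which partner gives electrons? How high is the climb, and where does the step end?

I take the path itself next. The saddle point has a single imaginary frequency of 757i cm-1. The path has a single stage.

Now the geometry of that point. The optimised structure has 1.36 Å for H9-O6 and 1.10 Å for O8-H6 and 1.17 Å for H9-N9 and 1.35 Å for O6-H6 at the transition state. I set two of these against their starting values: the path begins with an H9-N9 distance of 1.04 Å at the reactant end of the path and an O6-H6 distance of 0.99 Å.

How far has each bond travelled? I need a measure for that. Bond orders are Wiberg bond orders in the IAO basis and charges are IAO charges, at B3LYP-D3(BJ)/ma-def2-SVP (with p functions on hydrogen). Take the bonds of H9 now: H9-O6 has covered 37% of the way to its product bond order at the transition state, and H9-N9 has covered 35% of the way to its product bond order. Along the path H9-O6 and H9-N9 change together. Then the bonds of H6: O8-H6 has covered 67% of the way to its product bond order at the transition state, and O6-H6 has covered 64% of the way to its product bond order. I compare the two protons next. O8-H6 is further along than H9-O6 at the transition state, and at the transition state, O6-H6 is further along than H9-N9.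

Where between the two ends does the saddle point lie? The four forming and breaking bonds have made 51% of their change in bond order on average at the transition state, and the transition state is central.

Electrons next. Which orbital pair lies closer? The gap from the HOMO of partner A to the LUMO of partner B at B3LYP-D3(BJ)/ma-def2-SVP (with p functions on hydrogen), 6.7 eV, is smaller than the gap from the HOMO of partner B to the LUMO of partner A at B3LYP-D3(BJ)/ma-def2-SVP (with p functions on hydrogen), 8.6 eV. How much charge actually moves? Partner A has given up 0.15 e of charge at the transition state, and partner B has taken up 0.15 e of charge at the transition state. I check the oxygen of partner B, and O6 goes with -0.75 e on O6 at the reactant end of the path and -0.83 e on O6 at the transition state.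

That leaves the energy. Unless something else is named, an energy here is a free energy (harmonic, 1 atm) at ωB97X-D/def2-TZVP on geometries from B3LYP-D3(BJ)/ma-def2-SVP (with p functions on hydrogen) in a conductor-like polarizable continuum model of water and a barrier is counted from the complex of the two partners; the geometries were optimised in that medium too. For the climb, the calculation gives a barrier of 8.4 kcal/mol in free energy (harmonic, 1 atm) above the complex of the two partners at ωB97X-D/def2-TZVP//B3LYP-D3(BJ)/ma-def2-SVP (with p functions on hydrogen) in a conductor-like polarizable continuum model of water. Where does the step end? I arrive at a reaction energy that comes to -1.5 kcal/mol in free energy (harmonic, 1 atm) between the minima at the two ends of the path at ωB97X-D/def2-TZVP//B3LYP-D3(BJ)/ma-def2-SVP (with p functions on hydrogen) in a conductor-like polarizable continuum model of water.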